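A: Start from the left side of `C[S@:7](=O)[O:6][CH2:9][C:8](c1ccncc1)=[CH2:3]>>C[S@@:7](=O)([CH2:3][C:8](c1ccncc1)=[CH2:9])=[O:6]`. C9 is a methylene carbon that carries O6, and O6 links it to S7, a sulfur bearing a methyl group and a second oxygen. C9 is also bonded to C8, which holds the pyridine ring and the double bond to the methylene end C3.

B: And on the right side?

A: S7 carries C3 and both oxygens, along with its methyl group, and C8 holds the pyridine ring and a double bond to C9.

B: Which bonds change, then?

A: C3-S7 forms and C9-O6 breaks. C8-C9 rises to a double bond, C3-C8 drops to a single bond, and O6-S7 gains double-bond character.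

A: As drawn, from left to right, this step is a [2,3] rearrangement of an allyl sulfinate to an allyl sulfone.

B: Where do the structures of the path come from?

A: The saddle point and the minima on both sides were optimised at B3LYP-D3(BJ)/def2-SVP in the gas phase, and at the saddle point the reacting atoms S7, O6, C9, C8 and C3 form a ring of five atoms. Every other level is a single point on those structures.

B: Three things are open. How high is the barrier at each level? What lies between reactant and product? How far does each barrier stand from the value at the geometry's own level?

A: What follows is electronic energy at B3LYP-D3(BJ)/def2-SVP in the gas phase wherever nothing else is named, with each barrier counted from the reactant at its lowest located minimum. In the calculation, keeping the structures of the saddle point and of the minima on both sides as B3LYP-D3(BJ)/def2-SVP gave them, the barrier in electronic energy above the reactant at its lowest located minimum in the gas phase is 36.4 kcal/mol at B3LYP-D3(BJ)/def2-SVP, 29.3 kcal/mol at B3LYP-D3(BJ)/def2-TZVP, 42.3 kcal/mol at M06-2X/6-311+G(d,p), 38.4 kcal/mol at M06-2X/def2-TZVP, 37.8 kcal/mol at PBE0-D3(BJ)/def2-SVP and 39.6 kcal/mol at ωB97X-D/6-311+G(d,p).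

B: Now the reaction energies, beginning at the geometry's own level.

A: The calculation gives a reaction energy of 4.1 kcal/mol between the reactant and the product, each at its lowest located minimum, in electronic energy at B3LYP-D3(BJ)/def2-SVP in the gas phase. Beside it stands a reaction energy of -10.5 kcal/mol between the reactant and the product, each at its lowest located minimum, in electronic energy at B3LYP-D3(BJ)/def2-TZVP//B3LYP-D3(BJ)/def2-SVP in the gas phase. Next comes a reaction energy of 2.2 kcal/mol between the reactant and the product, each at its lowest located minimum, in electronic energy at M06-2X/6-311+G(d,p)//B3LYP-D3(BJ)/def2-SVP in the gas phase. Then comes a reaction energy of -8.5 kcal/mol between the reactant and the product, each at its lowest located minimum, in electronic energy at M06-2X/def2-TZVP//B3LYP-D3(BJ)/def2-SVP in the gas phase. After that stands a reaction energy of 0.1 kcal/mol between the reactant and the product, each at its lowest located minimum, in electronic energy at PBE0-D3(BJ)/def2-SVP//B3LYP-D3(BJ)/def2-SVP in the gas phase. Last comes a reaction energy of -1.3 kcal/mol between the reactant and the product, each at its lowest located minimum, in electronic energy at ωB97X-D/6-311+G(d,p)//B3LYP-D3(BJ)/def2-SVP in the gas phase.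

B: Back to the barrier. How far from the geometry's own level does each of the others stand?

A: With B3LYP-D3(BJ)/def2-SVP as the reference, B3LYP-D3(BJ)/def2-TZVP//B3LYP-D3(BJ)/def2-SVP gives a barrier, counted from the reactant at its lowest located minimum, that is 7.1 kcal/mol lower, in electronic energy in the gas phase.

B: And the next two levels?

A: With B3LYP-D3(BJ)/def2-SVP as the reference, M06-2X/6-311+G(d,p)//B3LYP-D3(BJ)/def2-SVP gives a barrier, counted from the reactant at its lowest located minimum, that is 5.9 kcal/mol higher, in electronic energy in the gas phase. With B3LYP-D3(BJ)/def2-SVP as the reference, M06-2X/def2-TZVP//B3LYP-D3(BJ)/def2-SVP gives a barrier, counted from the reactant at its lowest located minimum, that is 2.0 kcal/mol higher, in electronic energy in the gas phase.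

B: The remaining two?

A: With B3LYP-D3(BJ)/def2-SVP as the reference, PBE0-D3(BJ)/def2-SVP//B3LYP-D3(BJ)/def2-SVP gives a barrier, counted from the reactant at its lowest located minimum, that is 1.4 kcal/mol higher, in electronic energy in the gas phase. With B3LYP-D3(BJ)/def2-SVP as the reference, ωB97X-D/6-311+G(d,p)//B3LYP-D3(BJ)/def2-SVP gives a barrier, counted from the reactant at its lowest located minimum, that is 3.2 kcal/mol higher, in electronic energy in the gas phase.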